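`[CuH:1]<-1(<-[CH2:2]=[CH:5]1[C@@H]1ON=C(C1)NC(=O)/C(=N/OC)C#N)<-[C:3]1N(C=CN1c1c(cc(cc1C)C)C)c1c(C)cc(C)cc1C`

A hydrogen H1, the alkene carbons C2 and C5, and the ring carbon C3 are the groups that sit on Cu1 in the complex at the head of this step: `[CuH:1]<-1(<-[CH2:2]=[CH:5]1[C@@H]1ON=C(C1)NC(=O)/C(=N/OC)C#N)<-[C:3]1N(C=CN1c1c(cc(cc1C)C)C)c1c(C)cc(C)cc1C>>[Cu:1]([C@H:5]([CH3:2])[C@H]1CC(NC(=O)/C(C#N)=N/OC)=NO1)<-[C:3]1N(C=CN1c1c(C)cc(C)cc1C)c1c(C)cc(C)cc1C`. An arrow shows a ligand atom that lends electrons to the metal, and arrows from neighbouring carbons stand for one side-on hold. At the start Cu1 holds a dimesityl imidazolylidene carbene. The carbon C3 lies between the nitrogen atoms of its ring, and that ring stays on Cu1 from the first drawing to the last. Of the alkene, C2 is the end carbon, a methylene, while C5 carries a single hydrogen and the rest of the molecule. That rest begins with a ring holding an oxygen bonded to a nitrogen, and its amide side chain ends in a cyano group and a methoxyimino group. The drawing shows an insertion of an alkene into a copper-hydrogen bond that leaves copper on the inner carbon. In the drawing C2-H1 forms, and Cu1-H1 and Cu1-C2 break. In the end form, C2 has become a methyl group that contains the former H1, and C5 holds Cu1, C2, a hydrogen and a carbon of the side ring. The drawing also gives C5 a fixed configuration in that end form, as it does for the ring carbon throughout. The drawing leaves some matters open. Which carbon of the alkene ends up on copper, and was the other choice tested? The drawing fixed the direction of addition, the calculation did not find it, and the direction with Cu1 on C2 is not told here. Is the alkene the only site open to the hydride? Whether the hydride would take another group of the molecule first was not examined. What spin state does the complex carry along the path? All three points were calculated as singlets. OrbMol v2 (a neural network potential) gave the structures and energies; OrbMol v2 aims to copy ωB97M-V/def2-TZVPD, and a small network trained at that level on similar steps corrected geometries and energies alike. The lengths trace the path in turn: those of H1, then the alkene carbons, then those around Cu1. Cu1-H1 moves from 1.57 Å at the outset to 1.60 Å at the top, and at the top C2-H1 is 1.59 Å, at the finish 1.10 Å. C5-C2 is 1.38 Å at the outset, 1.45 Å at the top and 1.54 Å at the finish. Cu1-C2 stands at 2.01 Å at the top, against 2.03 Å at the outset and 2.86 Å at the finish. Cu1-C5 is 1.96 Å at the finish, and at the top Cu1-C3 is 1.91 Å, at the finish 1.93 Å. Barriers are counted from the starting form, in gas-phase electronic energy. The path crosses a saddle point 11.8 kcal/mol above the start. The barrier belongs to a single initial conformer. The step ends 21.2 kcal/mol below its start. Electronic energies include no zero-point energy, and a hydrogen moves in this step. Just this step of the cycle was computed.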